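The part that moves in these two compounds is the amide link, the bond joining a carbonyl carbon to a nitrogen that holds one hydrogen and one aromatic ring. The step, each time, is a turn around the carbon-nitrogen bond in an N-aryl amide. The first compound is `c1ccccc1N(CC(=O)Nc1c(C)non1)C[C:4]([NH:2][c:5]1c(C)non1)=[O:3]`, molecule A, where C4 bears O3 and a methylene group, and N2 bears H2 and C5 of a methyl-substituted oxadiazole ring. The second is `C(c1cc2c(o1)c(OC)nc[c:8]2[C:11](=[O:7])[NH:10][c:9]1c(F)cccc1F)C`, molecule B, where C11 bears O7 and C8 of a pyridine ring fused to a furan, and N10 bears H10 and C9 of a difluorophenyl ring with a fluorine on each neighbouring ring carbon. The two axes are alike in their basic layout: a carbonyl at one end, and at the other a nitrogen with its hydrogen and an aromatic ring. They differ in what is attached: a methylene against a ring carbon on the carbonyl side, and an oxadiazole against a difluorophenyl ring on the nitrogen side. Both geometries and energies were computed with the neural network potential OrbMol v2. As you read on, keep your eye on the carbonyl oxygen and on the ring attached to nitrogen. Counting starts at the starting minimum, in gas-phase electronic energy. The first path crosses a saddle point 16.7 kcal/mol above the start for molecule A. One starting conformer of each molecule was followed. C5 and H2 of molecule A trade places: C5 is on the side of O3 at the start, H2 at the end. C5-N2 of molecule A turns as well on the way. C4-N2 of molecule A reads 1.45 Å at the saddle point, against 1.36 Å at the start and 1.38 Å at the end. The second minimum of molecule A sits 1.4 kcal/mol above the first. The potential mimics ωB97M-V with def2-TZVPD. The second path takes a climb of 10.4 kcal/mol to the saddle point for molecule B. At the start C9 of molecule B stands on the side of O7, and at the end H10 does. C8-C11 of molecule B turns as well on the way. A turn about N10-C9 of molecule B comes with the motion. C11-N10 of molecule B goes from 1.38 Å at the start to 1.46 Å at the saddle point and to 1.38 Å at the end. The step of molecule B ends 1.4 kcal/mol above its start. Each molecule has one located transition state here, and others may exist. Now put the two climbs next to each other. Molecule B passes over a barrier 6.3 kcal/mol lower than that of molecule A. Away from the axis, molecule A carries a nitrogen bearing a phenyl ring and a second, identical amide arm, while molecule B carries an ethyl group on its furan and a methoxy group on its pyridine. These molecules differ in more than the groups next to the axis.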